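`C[CH2:4][OH:3].Fc1c(F)c(F)c(C[CH:6]=[O:9])c(F)c1F`

Notes to self. C4 carries a methyl group, O3 and H4, and O3 carries H3. In the other molecule C6 is an aldehyde carbon, double-bonded to O9, with a methylene next to it that leads to a ring bearing five fluorines. Drawn in full: `C[CH2:4][OH:3].Fc1c(F)c(F)c(C[CH:6]=[O:9])c(F)c1F>>C[CH:4]=[O:3].Fc1c(F)c(F)c(C[CH2:6][OH:9])c(F)c1F`. The step drawn here, read from left to right, is an uncatalysed transfer of two hydrogens from an alcohol to a carbonyl group. Reading the two sides against each other, H4-C6 and H3-O9 form, and H4-C4 and O3-H3 break. C4-O3 rises to a double bond and C6-O9 drops to a single bond.

From the structures, the forecaster reasoned that one primary alcohol and aldehyde would be traded for another, so the exchange should sit close to thermoneutral. It reasoned that such an exchange would put the transition state in the centre. The forecaster expected one transition state and one stage, with the two hydrogens crossing in the same event. The forecaster expected O3-H3 to change ahead of H4-C6, with the proton moving more readily than the hydride, on the mistaken premise that the proton is light and the hydride heavier, when the two have essentially the same mass. The forecaster reasoned that no metal or base would help, and it expected the hydride's move from C4 to C6 to dominate the barrier.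

Now follow the path from the reactant end. What follows is electronic energy at B3LYP-D3(BJ)/def2-SVP in the gas phase, with each barrier counted from the complex of the two partners, wherever nothing else is named. Also, by bond order is meant the Wiberg bond order in the IAO basis. Look at H4 and H3 here: 25% of the way along the stretch of the path in which the bonds change, the electronic energy at B3LYP-D3(BJ)/def2-SVP in the gas phase lies 19.3 kcal/mol above the complex of the two partners; H4-C6 measures 1.66 Å (bond order 0.13), H3-O9 measures 1.50 Å (0.15), H4-C4 measures 1.13 Å (0.80), O3-H3 measures 0.99 Å (0.72).

Where does the transition state lie? The transition state lies at 48% of the stretch of the path in which the bonds change. On its position, the blind forecast that the transition state would be central holds: early or late is judged here by the bond orders: on average the four forming and breaking bonds have come 49% of their way at the transition state (early under 40%, late over 60%), which makes it central; the place on the way, in per cent of the stretch, is a second measure. As for the shape of the path, the blind forecast that the path would run in one stage holds: the path has a single stage.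

How high is the transition state? The calculation arrives at a barrier that comes to 35.6 kcal/mol in electronic energy above the complex of the two partners at ωB97M-V/def2-TZVP//B3LYP-D3(BJ)/def2-SVP in the gas phase. The path's own energies give a barrier that comes to 30.6 kcal/mol in electronic energy above the complex of the two partners at B3LYP-D3(BJ)/def2-SVP in the gas phase. The blind forecast of 33.0 kcal/mol for the barrier in electronic energy above the complex of the two partners at B3LYP-D3(BJ)/def2-SVP in the gas phase came out 2.4 kcal/mol too high.

Do the bonds change together or one after the other? Along the path H4-C4 and O3-H3 change together. The blind forecast that O3-H3 would change before H4-C6 along the path stays open: the calculation does not settle it.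

On the other side of the transition state, look at H4-C6 and H3-O9: 73% of the way along the stretch of the path in which the bonds change, the electronic energy at B3LYP-D3(BJ)/def2-SVP in the gas phase lies 17.3 kcal/mol above the complex of the two partners; H4-C6 measures 1.12 Å (bond order 0.82), H3-O9 measures 0.99 Å (0.71), H4-C4 measures 1.68 Å (0.11), O3-H3 measures 1.48 Å (0.16). From the point at 73% of that stretch the energy has 19.0 kcal/mol yet to fall to the minimum at the product end of the path. Overall the calculation gives a -1.7 kcal/mol reaction energy in electronic energy between the minima at the two ends of the path at B3LYP-D3(BJ)/def2-SVP in the gas phase.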